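Let us begin with what the board shows: `FC(F)(F)c1cccc([C:9](=[S:3])[O:5][c:1]2ccccc2)c1>>FC(F)(F)c1cccc([C:9]([S:3][c:1]2ccccc2)=[O:5])c1`. On the left, C9 carries three groups: a double bond to S3, a single bond to O5, and a benzene ring that bears a trifluoromethyl group meta to C9. O5 links C9 to C1, the ring carbon of a phenyl group, and that phenyl ring has no further substituent. S3 is bonded only to C9. On the right, the phenyl ring sits on S3 through C1, and O5 is bonded only to C9.

As drawn, from left to right, this step is a 1,3 shift of an aryl group from oxygen to sulfur in O-aryl thiono compounds.

Reading across the arrow, C1-S3 forms and C1-O5 breaks. Around C9, the drawing changes as well: O5-C9 rises to a double bond, and C9-S3 drops to a single bond. That gives us our list of open questions. How long are the two bonds at C1 at the saddle point? Has one of them come further than the other? Which way does charge move among C1, O5 and S3? How high is the climb, and where does the step end?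

Take the geometry. The optimised transition state, with a single imaginary frequency of 573i cm-1, has 2.30 Å for C1-S3 and 1.88 Å for C1-O5 at the transition state. At the two ends of the path we have a C1-O5 distance of 1.39 Å at the reactant end of the path and a C1-S3 distance of 1.78 Å at the product end of the path.

To say how far each bond has come, we turn to a measure of bonding: bond orders are Wiberg bond orders in the IAO basis and charges are IAO charges, at B3LYP-D3(BJ)/def2-SVP. At the saddle point we find a C1-S3 bond order of 0.53 at the transition state and a C1-O5 bond order of 0.42. C1-S3 has covered 52% of the way to its product bond order, and C1-O5 has covered 56% of the way to its product bond order. C1-O5 and C1-S3 are about equally far along at the transition state. Around C9 we read an O5-C9 bond order of 1.45 at the transition state and a C9-S3 bond order of 1.36. On average the two forming and breaking bonds stand at 54% of their change in bond order, and the saddle point is central. Along the path the bonds change in one stage.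

Now the charges, taking each atom in turn. For the oxygen we have O5 with a charge of -0.28 e at the reactant end of the path and O5 with a charge of -0.37 e at the transition state. For the sulfur we have S3 with a charge of -0.13 e at the reactant end of the path and S3 with a charge of -0.04 e at the transition state. The travelling carbon appears as C1 with a charge of 0.19 e at the reactant end of the path and C1 with a charge of 0.16 e at the transition state.

That leaves the energy, so we fix our convention. Unless something else is named, an energy here is an enthalpy at ωB97M-V/def2-TZVP on geometries from B3LYP-D3(BJ)/def2-SVP in the gas phase and a barrier is counted from the minimum at the reactant end of the path. The calculation gives a barrier of 41.9 kcal/mol above the minimum at the reactant end of the path, in enthalpy at ωB97M-V/def2-TZVP//B3LYP-D3(BJ)/def2-SVP in the gas phase. And where does the step end? We arrive at a reaction energy that comes to -11.3 kcal/mol between the minima at the two ends of the path, in enthalpy at ωB97M-V/def2-TZVP//B3LYP-D3(BJ)/def2-SVP in the gas phase.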